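`[Ni:2]([Cl:5])(<-[P:6](C(C)C)(C(C)C)C(C)C)[CH2:4][CH2:1]c1c(c2c(c(Cl)c1O)[C@H](OC2=O)CC)O`

The organic partner is a substituted phenethyl group, held on Ni2 through its terminal carbon C4. Its chain runs C4-C1, and C1 carries H1 and an aromatic ring. That ring bears hydroxyl groups and a chlorine atom and is fused to a lactone, whose ring carbon next to oxygen carries an ethyl group. The whole step reads `[Ni:2]([Cl:5])(<-[P:6](C(C)C)(C(C)C)C(C)C)[CH2:4][CH2:1]c1c(c2c(c(Cl)c1O)[C@H](OC2=O)CC)O>>[NiH:2]<-1([Cl:5])(<-[P:6](C(C)C)(C(C)C)C(C)C)<-[CH2:4]=[CH:1]1c1c(O)c(c2c(c1O)C(O[C@@H]2CC)=O)Cl`. The drawing shows a beta-hydride elimination at nickel. The ligands of Ni2 at the start include triisopropylphosphine and chloride. Both energies and geometries were computed with a neural network potential named OrbMol v2. As drawn, Ni2-H1 forms, and C1-H1 breaks; C1 joins Ni2 as part of the bound alkene. The aromatic ring, the lactone and the ethyl group ride along as spectators, and attention belongs on H1, C1, C4 and the metal.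

The drawing leaves several matters open. Which spin state does the complex carry? The complex was taken as a singlet throughout. Is H1 still a stranger to the metal at the start? The drawing omits it, but at the start H1 and C1 are already held by Ni2, an agostic contact. At the outset C1-H1 is 1.23 Å, and Ni2-C1 is 2.11 Å at the outset. Which atoms stand across the metal from each other? On Ni2, C4 lies opposite P6 at the start and the former H1 opposite Cl5 at the end, and no rearranged form was examined.

Now the shape at the three points. How soon does H1 settle on the metal? At the outset Ni2-H1 is 1.59 Å, at the top 1.43 Å, at the finish 1.43 Å. How far has the bond to C1 gone at the saddle point? No length is given for C1-H1 at the saddle point, where the method is less certain. When does the chain take on the look of an alkene? At the outset C4-C1 is 1.47 Å, at the top 1.40 Å, at the finish 1.36 Å. Ni2-C4 is 1.89 Å at the outset and 2.00 Å at the top. How do the other ligands respond? Ni2-P6 measures 2.20 Å at the top, against 2.26 Å at the outset and 2.16 Å at the finish. Ni2-Cl5 reads 2.22 Å at the top, against 2.18 Å at the outset and 2.25 Å at the finish. At the top the angle P6-Ni2-H1 comes to 82°; it is 89° at the outset and 78° at the finish.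

The energies remain. OrbMol v2 imitates ωB97M-V/def2-TZVPD; a small network taught at that level on like steps corrected its electronic energies. Two energies describe this step. Barriers are counted from the first minimum, as gas-phase electronic energy. H1 passes from C1 to Ni2 over a 1.8 kcal/mol barrier. The barrier belongs to one starting conformer. The end lies 1.4 kcal/mol below the start. One barrier of the step, forward or back, lies near the method's error. Zero-point energy is not part of the electronic energies, while a hydrogen moves in this step.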